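The bonds to be made and broken can be read from the reaction as drawn, `CC(=O)[N-:5]/[N+:6](C)=[N:4]/C.C1CC1[CH:2]=[CH2:3]>>CC(=O)[N:5]1[N:6](C)[N:4](C)[C@@H:2](C2CC2)[CH2:3]1`. The molecule on the left is a chain of three nitrogen atoms, N5, N6 and N4. The molecule on the right is a cyclopropane ring with a vinyl group attached: C2 is the alkene carbon joined to the ring, and C3 is the methylene end. As drawn, from left to right, this step is a 1,3-dipolar cycloaddition of an azimine to an alkene.

Two new bonds are needed, N4-C2 and N5-C3. Each joins one terminal nitrogen of the chain to one alkene carbon. No bond breaks outright in the structures as drawn. N4-N6 drops to a single bond, and C2-C3 drops to a single bond. N6-N5 is drawn as a single line on both sides of the arrow.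

The three nitrogen atoms differ in what they carry. N5 bears the formal negative charge and an acetyl group, attached through its carbonyl carbon. N6, in the middle, bears the formal positive charge and a methyl group. N4 bears a methyl group and is doubly bonded to N6. At the alkene, C2 bears the cyclopropyl group and one hydrogen, while C3 bears two hydrogens and no other group.

The way the atoms pair up is fixed by the drawing. The methyl-bearing terminal nitrogen N4 is joined to the carbon with the cyclopropyl group, C2. The acetyl-bearing terminal nitrogen N5 is joined to the methylene carbon C3.

The product is a neutral, saturated five-membered ring containing three adjacent nitrogen atoms and two carbon atoms. Around the ring the sequence runs N5, N6, N4, C2, C3 and back to N5. All three nitrogen substituents stay in place: the acetyl group on N5, and a methyl group on each of N6 and N4. The three-membered ring stays intact on C2, which is now a stereocentre, drawn with a defined configuration and bearing one hydrogen.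

At the saddle point the reacting atoms form a ring of five atoms, and the shape of this transition state is exo.

Energies are electronic, at B3LYP-D3(BJ)/def2-SVP in the gas phase, counted from the complex of the two partners; how far a bond has come means the share made of its change in Wiberg bond order between the path's two ends. 10.8 kcal/mol up to the saddle point, -36.2 kcal/mol from end to end of the path. At the saddle point N4-C2 measures 2.21 Å (bond order 0.32) and N5-C3 measures 2.17 Å (bond order 0.33). On the mean the two forming bonds have come 33% of their way at the saddle point; the 45 steps of its class computed alike show a median of 39%, eight of ten between 35% and 41%: this step lies under the lower end of that span. These steps split at their median reaction energy, -26.9 kcal/mol: the more downhill half has its saddle points at a median of 38%, the other half at 40%: in this class the bonds have come less far at the saddle points of the more downhill steps; this step is of the more downhill half. Over 87 classes computed alike the classes' saddle points lie at a median of 27% in the most downhill third of the classes, by their median reaction energies (-107.9 kcal/mol to -31.5 kcal/mol), of 39% in the middle third and of 51% in the third at the uphill end (-9.5 kcal/mol to +39.7 kcal/mol); this step's class, at -26.9 kcal/mol, stands in the middle third; for related steps textbooks know this direction, the more downhill the earlier the saddle point, as the Hammond postulate.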